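`c1cc([C@@H:8]2[CH:2]=[CH:3][CH2:9][N:7]=[N:6]2)co1>>c1cc(/[CH:8]=[CH:2]\[CH:3]=[CH2:9])co1.[N:6]#[N:7]`

`c1coc([C@@H:8]2[CH:2]=[CH:3][CH2:9][N:7]=[N:6]2)c1>>c1coc(/[CH:8]=[CH:2]\[CH:3]=[CH2:9])c1.[N:6]#[N:7]`

The two reactions shown share their class: either one, taken from left to right as drawn, is a retro-Diels-Alder loss of dinitrogen from a 3,6-dihydropyridazine to a diene.

On the left-hand side, the 3-furyl member and the 2-furyl member have the same six-membered ring, running C8, C2, C3, C9, N7, N6 and closing back to C8. It has two double bonds, C2-C3 and N7-N6, and C9 is a methylene carbon. The furyl group hangs on C8, which also carries one hydrogen. On the right-hand side of each reaction stand two separate molecules: an open four-carbon diene, C8, C2, C3, C9, with a methylene end at C9, and dinitrogen made of N6 and N7. C8-N6 and C9-N7 are gone, so the ring is open. C8-C2 rises to a double bond, and so does C3-C9. C2-C3 drops to a single bond, and N7-N6 rises to a triple bond.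

The one change from member to member is the furyl carbon that is joined to C8. In the 3-furyl member, that carbon stands two bonds from the furyl oxygen. In the 2-furyl member, it is bonded directly to that oxygen. On both sides of both reactions, the group sits directly on C8, an atom whose bonds change.

A reaction energy is, for both members, the difference between the separate, relaxed molecules of the two sides, left-hand side subtracted from right-hand side; the four numbers rest on the structures optimised in the gas phase; the level B3LYP-D3(BJ)/def2-SVP and electronic energy are common to the four reaction energies; two reaction energies within 1.0 kcal/mol of each other are too close to call; otherwise the more negative one is named as the lower.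

Taken in the gas phase, the reaction energy is -36.5 kcal/mol in the 3-furyl member's case and -39.7 kcal/mol in the 2-furyl member's; the 2-furyl member's reaction energy is the lower of the two, by 3.2 kcal/mol.

For the reaction energy in a conductor-like polarizable continuum model of toluene the calculation returns -35.1 kcal/mol for the 3-furyl member and -38.0 kcal/mol for the 2-furyl member; the 2-furyl member's reaction energy is the lower of the two, by 2.9 kcal/mol.

The 2-furyl member's reaction energy less the 3-furyl member's equals the energy of an exchange on paper, in which the 2-furyl member's reaction runs forwards and the 3-furyl member's backwards.

As the medium changes, the 3-furyl member's reaction energy shifts by +1.4 kcal/mol, the 2-furyl member's by +1.7 kcal/mol; that takes the difference from -3.2 kcal/mol to -2.9 kcal/mol: a change of 0.3 kcal/mol.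

In this class, where 315 pairs of 253 reactions are counted, one reaction energy shifts by 1.7 kcal/mol and a pair's difference by 0.2 kcal/mol (median sizes); in eight pairs out of ten the difference changes by 0.4 kcal/mol at most; of 240 pairs with a lower member in the gas phase, that member is still the lower in the conductor-like model of toluene in 233, the other one in none, and the call is too close in 7; this pair was itself counted for the class.

For a pair of the class that was not counted, take the difference in the conductor-like model of toluene to be its value in the gas phase: within 0.4 kcal/mol of that value eight times out of ten; the ranking is kept in 233 of 240 ranked pairs; for a single reaction energy the median shift is 1.7 kcal/mol: at least twice a difference's 0.2 kcal/mol; the counts compare one setting with the other and give no verdict on the continuum model.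

This pair: a change of 0.3 kcal/mol in the difference, within the 0.4 kcal/mol that covers eight pairs in ten; the ranking is the same both times: the 2-furyl member lies lower in the gas phase and in the conductor-like model of toluene.

How often such an estimate holds was counted on some computed cases of the class; for further cases it may hold less often.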